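In `C[c:3]1[cH:6]o[c:7](N)[cH:8]1>>C[C:3]1=[CH:8][C:7]2(N)O[CH:6]21`, C3 carries a methyl group, C7 carries an amino group, and C6 and C8 each carry one hydrogen. Sorted by what happens to the bonds, this step stands with steps that start from one molecule, from a public data set, recomputed alike, in which likewise a carbon-carbon bond forms, an aromatic carbon-carbon bond becomes a double bond, two aromatic carbon-carbon bonds become single bonds and two aromatic carbon-oxygen bonds become single bonds. In the steps of one class the same bonds change and the same ones share an atom; the members have at most 10 non-hydrogen atoms.

The starting molecule is a neutral furan with two substituents, and the step turns it into one isomer: one molecule on each side, with no atom gained or lost. C6 and C7 are the two carbons bonded to the ring oxygen, and in the five-membered ring they have no bond to each other. C3 is bonded to C6, and C8 links C3 to C7, which places the methyl and amino groups on the two carbons flanking C8. C7-C6 forms, a new bond across the ring. C7-C8 drops to a single bond, C3-C6 drops to a single bond, and C3-C8 rises to a double bond. The product has two new rings fused along C7-C6: a four-membered all-carbon ring of C3, C8, C7 and C6, and a three-membered ring of C6, C7 and the oxygen. C7 now bears the amino group, the oxygen and two ring carbons on four single bonds, and C6 bears its hydrogen, the oxygen and two ring carbons.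

Both barriers are electronic energies in the gas phase, counted from the minimum at the reactant end of the path, on geometries from B3LYP-D3(BJ)/def2-SVP. The barrier of this step: 88.5 kcal/mol at B3LYP-D3(BJ)/def2-SVP; 85.8 kcal/mol at ωB97M-V/def2-TZVP; the move, -2.7 kcal/mol. The class's own record, 61 steps computed alike: a median move of -2.3 kcal/mol, eight of ten from -3.2 kcal/mol to -1.2 kcal/mol: this step lies inside that span. For a next step computed alike expect the barrier at ωB97M-V/def2-TZVP within 1.1 kcal/mol of its barrier at B3LYP-D3(BJ)/def2-SVP plus the class's median: eight of ten or more of the counted steps lay inside. Two distances for this step: 2.7 kcal/mol between its barriers at B3LYP-D3(BJ)/def2-SVP and at ωB97M-V/def2-TZVP as they stand, 0.4 kcal/mol once the median is added (86.2 kcal/mol): the latter is within the allowance. This step is one of the 61 steps counted.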